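`[CH3:4][OH:9].CC(C)OC[C:1](C)=[O:2]`

Both reactions start from methanol, `[CH3:4][OH:9]`, whose carbon C4 bears H4 and whose oxygen O9 bears H9, and from a ketone whose carbonyl carbon C1 carries a methyl group and a methylene carbon. The isopropoxy member is drawn as `[CH3:4][OH:9].CC(C)OC[C:1](C)=[O:2]>>[CH2:4]=[O:9].CC(C)OC[C@H:1](C)[OH:2]`. Its ketone is `C[C:1](=[O:2])COC(C)C`, and the ketone of the propyl member is `CCCC[C:1](C)=[O:2]`. Two bonds form, H4-C1 and H9-O2, and two break, H4-C4 and O9-H9. C4-O9 rises to a double bond and C1-O2 drops to a single bond. The methylene carbon bonded to C1 carries the isopropoxy group in one member and the propyl group in the other, and that group is the whole change. It stands one carbon away from C1: on no atom that gains or loses a bond, and next to no such atom.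

The forecaster reasoned that the ether oxygen would draw electron density inductively and leave C1 more receptive to the incoming hydride. It reasoned that repulsion between the two oxygen dipoles would destabilize the ketone. The forecaster argued that turning the carbonyl into an alcohol would relieve that repulsion and lower the barrier. In the gas phase the ether oxygen might also ease the transition state through a weak contact with the moving hydroxyl hydrogen. The propyl chain should donate electrons mildly and make C1 less electrophilic. The forecaster concluded that the isopropoxy member would have the lower barrier, and it inferred a figure for the gap. The level is ωB97M-V/def2-TZVP//B3LYP-D3(BJ)/def2-SVP in the gas phase and the energies are given in electronic energy, unless something else is named; a barrier is counted from the separated molecules. On the ordering of the two members, the blind forecast that the isopropoxy member would have the lower barrier holds: the barrier in electronic energy above the separated molecules at ωB97M-V/def2-TZVP//B3LYP-D3(BJ)/def2-SVP in the gas phase for the propyl member, 33.2 kcal/mol, is higher than that for the isopropoxy member, 31.2 kcal/mol. The blind forecast of 2.5 kcal/mol for the gap by which the isopropoxy member would lie below the other, both barriers taken in electronic energy above the separated molecules at ωB97M-V/def2-TZVP//B3LYP-D3(BJ)/def2-SVP in the gas phase, came out 0.5 kcal/mol too large, which counts as a hit. The barrier in electronic energy above the separated molecules at ωB97M-V/def2-TZVP//B3LYP-D3(BJ)/def2-SVP in the gas phase of the propyl member lies 2.0 kcal/mol above that of the isopropoxy member.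

Each transition state now comes into view, bond by bond. The question at C1 concerns H4, which moves there from C4. By bond order is meant the Wiberg bond order in the IAO basis, at B3LYP-D3(BJ)/def2-SVP. For this pair of bonds, H4-C4 and H4-C1 are about equally far along at the transition state of the isopropoxy member, and H4-C4 and H4-C1 are about equally far along at the transition state of the propyl member. At the oxygen end, H9 moves from O9 to O2 in the same step. Here H9-O2 and O9-H9 are about equally far along at the transition state of the isopropoxy member, and at the transition state of the propyl member, H9-O2 and O9-H9 are about equally far along. The two members are about the same in the H4-C1 distance, the H9-O2 distance, the H4-C4 distance, the O9-H9 distance, the share of its change in bond order that H4-C1 has made, the share of its change in bond order that H9-O2 has made, the share of its change in bond order that H4-C4 has made and the share of its change in bond order that O9-H9 has made, all at the transition state. The transition state is central in both members.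

The path ends at `C=O` with the alcohol `CC(C)OC[C@H](C)O` or `CCCC[C@H](C)O`. The reaction energy in electronic energy between the separate, relaxed molecules of the two sides at ωB97M-V/def2-TZVP//B3LYP-D3(BJ)/def2-SVP in the gas phase for the isopropoxy member, 5.4 kcal/mol, is lower than that for the propyl member, 10.1 kcal/mol. Finally, the barrier in electronic energy above the separated molecules at B3LYP-D3(BJ)/def2-SVP in the gas phase for the propyl member, 24.4 kcal/mol, is higher than that for the isopropoxy member, 22.0 kcal/mol.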